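`COc1ccccc1[N+:4]([BH3-:7])=[CH2:5]`

H7-C5 has to be made and B7-H7 has to be broken, and the reaction as drawn is `COc1ccccc1[N+:4]([BH3-:7])=[CH2:5]>>COc1ccccc1[N:4]([BH2:7])[CH3:5]`. As drawn, from left to right, this step is a hydride shift from boron to carbon in the Lewis adduct of a borane and an imine. The step starts from the Lewis adduct of the borane and the imine, and the B-N bond stays; the saddle point and the path are computed here for that adduct alone, in the gas phase.

In the reactant, N4 carries three groups: B7, C5 and a benzene ring. N4 has a formal positive charge and a double bond to C5, a methylene end with two hydrogens of its own. B7 has a formal negative charge and four bonds, three of them to hydrogens, H7 among them. Beyond their hydrogens, B7 and C5 are each bonded to N4 alone. H7 starts on one neighbour of N4 and ends on the other. The benzene ring has a methoxy group on the carbon next to the one bonded to N4. In the product, H7 is the third hydrogen on C5, which is now a methyl group, and C5-N4 drops to a single bond. B7 has two hydrogens and three bonds, and B7 and N4 are both formally neutral.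

In this class one molecule passes through the saddle point; level, geometries and harmonic frequencies: B3LYP-D3(BJ)/def2-SVP, gas phase; both barriers count from the reactant at its lowest located minimum. Vibrations keep half a quantum each even at absolute zero: the zero-point energy; its change on the way to the saddle point goes into the barrier. This step's barrier goes from 27.0 kcal/mol in electronic energy to 25.6 kcal/mol with zero-point energy: by -1.4 kcal/mol. The class is counted over 108 steps: their median correction is -1.4 kcal/mol, and four in five of them fall between -1.7 kcal/mol and -0.9 kcal/mol; the step told here lies inside that range. The class's lesson for a further step: electronic barrier less 1.4 kcal/mol for the barrier with zero-point energy; a margin of 0.5 kcal/mol covered at least four in five counted steps. Here: 25.6 kcal/mol with the median correction, 25.6 kcal/mol by the calculation: 0.0 kcal/mol apart, inside the margin.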